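Read as drawn, `O=c1o[cH:3][cH:2][cH:8][cH:9]1.C[C:4](C)=[CH2:6]>>C[C:4]1(C)[C@H:3]2OC(=O)[C@H:9]([CH:8]=[CH:2]2)[CH2:6]1` joins a ring to an alkene whose reacting atoms have clearly different neighbours. In the ring, C9 is bonded to the carbonyl carbon and C3 to the ring oxygen, while C2 and C8 lie between them. In the alkene, C4 bears two methyl groups and C6 is a methylene end. In the drawn product, C3 and C9 are linked by three bridges: the ring oxygen with the carbonyl carbon, the pair C2 and C8, and the pair C4 and C6.

The step drawn here, read from left to right, is a Diels-Alder reaction of a 2-pyrone with an alkene.

Two bonds form, C9-C6 and C3-C4. C6-C4, C9-C8 and C2-C3 drop to single bonds, and C8-C2 rises to a double bond.

The forecaster mistakenly reasoned that the carbonyl group should make C9 the electron-poor end of the ring, when that end is in fact C3. It reasoned that C4 would best carry positive charge, and that C6 would push into the ring ahead of C4. The forecaster thought that the two methyl groups would make C3-C4 the later bond. The forecaster expected C9-C6 to change before C3-C4 in one stage, with one transition state and no intermediate. The forecaster judged that such a transition state should be central. The forecaster argued that the partners would offer no strong electronic match to lower the barrier.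

For the calculation, barriers are counted from the complex of the two partners; unless something else is named they are given in electronic energy, in the gas phase, at B3LYP-D3(BJ)/def2-SVP. Here by bond order is meant the Wiberg bond order in the IAO basis, by charge the IAO charge.

The atoms to look at are C9, C6, C3 and C4. At 27% of the stretch of the path in which the bonds change the electronic energy at B3LYP-D3(BJ)/def2-SVP in the gas phase is 21.3 kcal/mol above the complex of the two partners, with C9-C6 at 2.42 Å (bond order 0.16), C3-C4 at 2.43 Å (0.15).

Where does the transition state lie? The transition state lies at 47% of the stretch of the path in which the bonds change. The blind forecast that the transition state would be central does not hold: judged by how far the bond changes have come at the transition state, 39% on average (under 40% early, over 60% late), the transition state is early; the per cent of the stretch says where it lies on the way, which is another measure.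

Do the two new bonds change together or one after the other? The blind forecast that C9-C6 would change before C3-C4 along the path does not hold: along the path C9-C6 and C3-C4 change together. C9-C6 and C3-C4 are about equally far along at the transition state.

As for the shape of the path, the blind forecast that the path would run in one stage holds: the path runs in one stage.

How high does the barrier stand? The calculation arrives at a barrier of 28.5 kcal/mol in electronic energy above the complex of the two partners at ωB97M-V/def2-TZVP//B3LYP-D3(BJ)/def2-SVP in the gas phase. The energies of the path itself give a barrier of 25.9 kcal/mol in electronic energy above the complex of the two partners at B3LYP-D3(BJ)/def2-SVP in the gas phase. The blind forecast of 25.0 kcal/mol for the barrier in electronic energy above the complex of the two partners at B3LYP-D3(BJ)/def2-SVP in the gas phase lies 0.9 kcal/mol under the calculated value and counts as a hit.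

The atoms C9, C6, C3 and C4 come up once more beyond the barrier. At 97% of the stretch of the path in which the bonds change the electronic energy at B3LYP-D3(BJ)/def2-SVP in the gas phase is 7.5 kcal/mol below the complex of the two partners, with C9-C6 at 1.72 Å (bond order 0.90), C3-C4 at 1.68 Å (0.89).

The point at 97% of that stretch is not the path's end: its energy stands 9.2 kcal/mol above the minimum at the product end of the path. The calculation finds a reaction energy in electronic energy between the minima at the two ends of the path at B3LYP-D3(BJ)/def2-SVP in the gas phase that comes to -16.7 kcal/mol.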